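Let us put the step on the board and read it slowly: `CC(C)(C)/[C:8](C)=[S+:4]/[O-:6].N#C[C:5]#[C:3]C#N>>CC(C)(C)[C@@:8]1(C)[S:4][O:6][C:3](C#N)=[C:5]1C#N`. Two bonds have to form, C8-C5 and O6-C3. Nothing breaks outright as drawn: C8-S4 drops to a single bond, and C5-C3 drops to a double bond. C8 carries a methyl group and a tert-butyl group, while C3 and C5 each carry a cyano group. In the reactant as we have drawn it, S4 bears the plus charge and O6 the minus charge; the product has no formal charges. The step drawn here, read from left to right, is a 1,3-dipolar cycloaddition of a sulfine (a thiocarbonyl oxide) to an alkyne.

At the saddle point the reacting atoms C8, S4, O6, C3 and C5 form a ring of five atoms. That saddle point and the minima on both sides come from optimisation at B3LYP-D3(BJ)/def2-SVP, and every other level we take today is a single point on those structures. So two questions are open for us. How high is the barrier? And how far does that number differ from level to level?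

What follows is electronic energy at B3LYP-D3(BJ)/def2-SVP in the gas phase wherever nothing else is named, with each barrier counted from the separated molecules. Our starting point is the level of the optimisation, where the calculation gives an 8.0 kcal/mol barrier in electronic energy above the separated molecules at B3LYP-D3(BJ)/def2-SVP in the gas phase. For the step from one side to the other, we write down a -58.0 kcal/mol reaction energy in electronic energy between the separate, relaxed molecules of the two sides at B3LYP-D3(BJ)/def2-SVP in the gas phase.

Now we keep the structures and change the basis set, taking B3LYP-D3(BJ)/def2-TZVP. On the saddle point we get a 16.5 kcal/mol barrier in electronic energy above the separated molecules at B3LYP-D3(BJ)/def2-TZVP//B3LYP-D3(BJ)/def2-SVP in the gas phase. Beside it on the board goes a -41.1 kcal/mol reaction energy in electronic energy between the separate, relaxed molecules of the two sides at B3LYP-D3(BJ)/def2-TZVP//B3LYP-D3(BJ)/def2-SVP in the gas phase. Set against B3LYP-D3(BJ)/def2-SVP, B3LYP-D3(BJ)/def2-TZVP//B3LYP-D3(BJ)/def2-SVP raises the barrier, counted from the separated molecules, by 8.5 kcal/mol, both in electronic energy in the gas phase.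

Let us turn to M06-2X/6-311+G(d,p), still on those same structures. This single point yields an 11.9 kcal/mol barrier in electronic energy above the separated molecules at M06-2X/6-311+G(d,p)//B3LYP-D3(BJ)/def2-SVP in the gas phase. Its entry for the two sides is a -59.3 kcal/mol reaction energy in electronic energy between the separate, relaxed molecules of the two sides at M06-2X/6-311+G(d,p)//B3LYP-D3(BJ)/def2-SVP in the gas phase. Set against B3LYP-D3(BJ)/def2-SVP, M06-2X/6-311+G(d,p)//B3LYP-D3(BJ)/def2-SVP raises the barrier, counted from the separated molecules, by 3.9 kcal/mol, both in electronic energy in the gas phase.

Then the basis set changes once again, which brings us to M06-2X/def2-TZVP. For the saddle point we note a 17.9 kcal/mol barrier in electronic energy above the separated molecules at M06-2X/def2-TZVP//B3LYP-D3(BJ)/def2-SVP in the gas phase. Underneath we add a -49.4 kcal/mol reaction energy in electronic energy between the separate, relaxed molecules of the two sides at M06-2X/def2-TZVP//B3LYP-D3(BJ)/def2-SVP in the gas phase. Set against B3LYP-D3(BJ)/def2-SVP, M06-2X/def2-TZVP//B3LYP-D3(BJ)/def2-SVP raises the barrier, counted from the separated molecules, by 9.8 kcal/mol, both in electronic energy in the gas phase.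

One entry remains on our list, and its single point at the saddle point comes out as a 17.0 kcal/mol barrier in electronic energy above the separated molecules at ωB97M-V/def2-TZVP//B3LYP-D3(BJ)/def2-SVP in the gas phase. For the two sides we close the column with a -52.0 kcal/mol reaction energy in electronic energy between the separate, relaxed molecules of the two sides at ωB97M-V/def2-TZVP//B3LYP-D3(BJ)/def2-SVP in the gas phase. Set against B3LYP-D3(BJ)/def2-SVP, ωB97M-V/def2-TZVP//B3LYP-D3(BJ)/def2-SVP raises the barrier, counted from the separated molecules, by 9.0 kcal/mol, both in electronic energy in the gas phase.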